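In the reaction `Fc1c(F)c(F)c([C:4]#[CH:8])c(F)c1F.C1CO[BH:7]O1>>Fc1c(F)c(F)c([C:4](=[CH2:8])[B:7]2OCCO2)c(F)c1F`, C4 and C8 are the two carbons of a terminal alkyne. C4 bears a pentafluorophenyl group, a benzene ring with fluorine on each of its five remaining carbons, and C8 bears one hydrogen. Both ring positions flanking the carbon joined to C4 hold fluorine. The second molecule, `[BH:7]1OCCO1`, is a five-membered ring built from B7, two oxygen atoms and two methylene carbons. B7 is bonded to the two oxygens and to H7, which gives it three neighbours and no formal charge. As drawn, from left to right, this step is a hydroboration of an alkyne by a free monomeric borane, boron and hydrogen adding to one side over four centres. The boron end of this addition is C4: C4-B7 forms at the carbon that bears the aryl group. The hydrogen end is C8: C8-H7 forms at the terminal carbon, and B7-H7 breaks, so H7 passes from boron to carbon. The product `[CH2:8]=[C:4]([B:7]1OCCO1)c1c(F)c(F)c(F)c(F)c1F` is an alkene, with a double bond between C4 and C8 in place of the triple bond. C4 now bears the aryl group and the boron ring, C8 is a methylene end carrying the former H7 and its original hydrogen, and B7 has C4 as its third neighbour. The geometries come from B3LYP-D3(BJ)/def2-SVP; the barriers, electronic energies in the gas phase, count from the separated molecules. This step's barrier is 33.0 kcal/mol at B3LYP-D3(BJ)/def2-SVP and 39.3 kcal/mol at B3LYP-D3(BJ)/def2-TZVP: it moves by +6.3 kcal/mol. The median move among 126 steps of its class computed alike is +4.9 kcal/mol; eight of ten moves range from +3.5 kcal/mol to +6.2 kcal/mol: this step lies over the upper end of that span. The B3LYP-D3(BJ)/def2-TZVP barrier of a next step computed alike is estimated from its B3LYP-D3(BJ)/def2-SVP barrier by adding the class's median, and 1.4 kcal/mol is the allowance: in the class itself that held for eight of ten or more of the steps. Left as they are, this step's two barriers are 6.3 kcal/mol apart; once the median is added the distance is 1.4 kcal/mol (the sum: 37.9 kcal/mol): within the allowance; that allowance is the span's longer side from the median: a step can lie beyond the end nearer the median and within the allowance. This step is one of the 126 steps counted.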